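As drawn, both ketones, `[O:3]=[C:8](C1CC1)C1OCCO1` and `N#Cc1cccc([C:8](=[O:3])C2CC2)c1`, carry a cyclopropyl ring on the carbonyl carbon C8. The second group on C8 is the one that varies: a 1,3-dioxolan-2-yl group in the former, a 3-cyanophenyl group in the latter. Each ketone meets `[BH3-][NH3+]`, and the reaction of the 1,3-dioxolan-2-yl member is drawn as `[BH3-:6][NH3+:5].C1COC([C:8](C2CC2)=[O:3])O1>>[BH2:6][NH2:5].C1COC([C@@H:8](C2CC2)[OH:3])O1`. The 3-cyanophenyl member differs in the group on C8 and in nothing else. H5-O3 and H6-C8 form, while H5-N5 and B6-H6 break. The change therefore sits directly on an atom that gains a bond.

The forecaster reasoned that the aromatic ring of the 3-cyanophenyl group would conjugate with the carbonyl and stabilize the starting ketone. It argued that this conjugation would be lost as C8 pyramidalized. The cyano group was thought to help a little from its meta position. The 1,3-dioxolan-2-yl group was expected to have no such conjugation to lose. The forecaster reasoned that its two oxygens would pull strongly on C8 and make that carbon more electrophilic. The forecaster concluded that the 1,3-dioxolan-2-yl member would have the lower barrier, and it guessed a size for the gap.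

The level is ωB97M-V/def2-TZVP//B3LYP-D3(BJ)/def2-SVP in the gas phase and the energies are given in electronic energy, unless something else is named; a barrier is counted from the separated molecules. On the order of the two members, the blind forecast that the 1,3-dioxolan-2-yl member would have the lower barrier holds: the barrier in electronic energy above the separated molecules at ωB97M-V/def2-TZVP//B3LYP-D3(BJ)/def2-SVP in the gas phase for the 3-cyanophenyl member, 7.6 kcal/mol, is higher than that for the 1,3-dioxolan-2-yl member, 3.2 kcal/mol. In the calculation, the barrier in electronic energy above the separated molecules at ωB97M-V/def2-TZVP//B3LYP-D3(BJ)/def2-SVP in the gas phase of the 3-cyanophenyl member lies 4.4 kcal/mol above that of the 1,3-dioxolan-2-yl member. The blind forecast of 3.0 kcal/mol for the gap by which the 1,3-dioxolan-2-yl member would lie below the other, both barriers taken in electronic energy above the separated molecules at ωB97M-V/def2-TZVP//B3LYP-D3(BJ)/def2-SVP in the gas phase, came out 1.4 kcal/mol too small, which counts as a hit.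

What do the two transition states look like, bond by bond? The bond orders are of Wiberg's kind, in the IAO basis, at B3LYP-D3(BJ)/def2-SVP. The group stands on C8, and the next bonds to ask about are those of H6. Here B6-H6 and H6-C8 are about equally far along at the transition state of the 1,3-dioxolan-2-yl member, and B6-H6 and H6-C8 are about equally far along at the transition state of the 3-cyanophenyl member. The bonds of H5 come next: at the transition state of the 1,3-dioxolan-2-yl member, H5-O3 and H5-N5 are about equally far along, and at the transition state of the 3-cyanophenyl member, H5-O3 and H5-N5 are about equally far along. Between the two transferring hydrogens, at the transition state of the 3-cyanophenyl member, H5-O3 is less advanced than B6-H6, and B6-H6 is further along than H5-N5 at the transition state of the 3-cyanophenyl member. Set side by side, the two members are about the same in the H5-O3 distance, the H6-C8 distance, the H5-N5 distance, the B6-H6 distance, the share of its change in bond order that H5-O3 has made, the share of its change in bond order that H6-C8 has made, the share of its change in bond order that H5-N5 has made and the share of its change in bond order that B6-H6 has made, all at the transition state.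

The step ends with the separate products, and there the reaction energy in electronic energy between the separate, relaxed molecules of the two sides at ωB97M-V/def2-TZVP//B3LYP-D3(BJ)/def2-SVP in the gas phase for the 1,3-dioxolan-2-yl member, -22.8 kcal/mol, is lower than that for the 3-cyanophenyl member, -17.7 kcal/mol. The barriers can also be read at the level used for the geometries, where the barrier in electronic energy above the separated molecules at B3LYP-D3(BJ)/def2-SVP in the gas phase for the 1,3-dioxolan-2-yl member, -3.6 kcal/mol, is lower than that for the 3-cyanophenyl member, 2.3 kcal/mol.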